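The forecaster had the structures, the bonds that change, the level, the medium and the question asked. It had no energy, no distance and no charge from the calculation. I read the same drawing the way I read any scheme on the board: which atoms are joined, which groups stand where, and which bonds have to be made.

The step as drawn is `[CH2:2]=[O+:1][O-:6].C[C:4](C)=[CH2:5]>>C[C:4]1(C)[O:6][O:1][CH2:2][CH2:5]1`. As drawn, from left to right, this step is a 1,3-dipolar cycloaddition of a carbonyl oxide to an alkene. Partner A is `[CH2:2]=[O+:1][O-:6]`, which bears O1, C2 and O6, and partner B is `[CH2:5]=[C:4](C)C`, which bears C4 and C5.

In partner A, O1 is the middle atom. It is joined to C2 by a double bond and to O6 by a single bond, and it carries the positive formal charge, while O6 carries the negative one. In partner B, C4 bears two methyl groups and C5 is a bare methylene end. Two new bonds form, C2-C5 and O6-C4. C2-O1 and C5-C4, each drawn double, drop to a single bond. The product is a five-membered ring with two adjacent oxygens.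

From these drawings the forecaster reasoned that the two methyl groups would make C4 the carbon best able to carry positive charge. It reasoned that C5 would be the more exposed and more nucleophilic end of the alkene and that it would pair with the electrophilic carbon C2. The forecaster expected C2-C5 to be the shorter contact at the transition state, between the two most complementary centres. The forecaster expected O6-C4 to stay considerably longer, since the positive charge on C4 should already be stabilised and need not be quenched early. The forecaster judged the dipole very reactive and the alkene electron-rich. It reasoned that the climb from the complex of the two partners would be an electronic barrier with some further tightening on top. The forecaster expected the transition state to resemble that complex more than the ring product, with both forming bonds still long and the two partners hardly distorted. Such a saddle point should count as early.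

Now to the calculation, which locates a saddle point with a single imaginary frequency of 168i cm-1. How far apart are the two carbons that have to meet? The optimised structure has a C2-C5 distance of 2.48 Å at the transition state. The forecast of 2.20 Å for C2-C5 came out 0.28 Å too short. Next comes a C2-C5 distance of 1.54 Å at the product end of the path.

And the terminal oxygen and the carbon with the two methyl groups? Here the computed structure has an O6-C4 distance of 2.58 Å at the transition state. The forecast of 2.60 Å for O6-C4 came out 0.02 Å too long, which counts as a hit. Then comes an O6-C4 distance of 1.45 Å at the product end of the path.

Which contact carries the motion of the saddle point? Of the stretching of the two forming bonds in the imaginary mode, C2-C5 makes up 65%, and of the stretching of the two forming bonds in the imaginary mode, O6-C4 makes up 35%.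

Distances are one measure of a bond in the making, and electrons are another. By bond order is meant the Wiberg bond order in the IAO basis, by charge the IAO charge, at B3LYP-D3(BJ)/def2-SVP. The two new contacts show C2-C5 with a bond order of 0.19 at the transition state and O6-C4 with a bond order of 0.12. The two bonds drawn double appear as C2-O1 with a bond order of 1.46 and C5-C4 with a bond order of 1.72. How far has each new bond come on its way to the ring? C2-C5 stands at 17% of its change in bond order, and O6-C4 stands at 12% of its change in bond order. On average the two forming bonds stand at 15% of their change in bond order, and the same structure has a synchronicity of 0.83 at the transition state. The blind forecast that the transition state would be early holds: the saddle point is early.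

What do the orbital levels of the two molecules look like? Partner A has the HOMO of partner A at -6.7 eV at B3LYP-D3(BJ)/def2-SVP and the LUMO of partner A at -2.6 eV at B3LYP-D3(BJ)/def2-SVP. Partner B has the HOMO of partner B at -6.7 eV at B3LYP-D3(BJ)/def2-SVP and the LUMO of partner B at 0.5 eV at B3LYP-D3(BJ)/def2-SVP. The gap from the HOMO of partner A to the LUMO of partner B at B3LYP-D3(BJ)/def2-SVP, 7.2 eV, is larger than the gap from the HOMO of partner B to the LUMO of partner A at B3LYP-D3(BJ)/def2-SVP, 4.1 eV. How much charge has crossed between the two molecules at the saddle point? Partner B has given up 0.08 e of charge at the transition state, and partner A has taken up 0.08 e of charge at the transition state.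

That leaves the energy, the figure a chemist planning a reaction turns to at the end of any such reading. The level is PBE0-D3(BJ)/def2-TZVP//B3LYP-D3(BJ)/def2-SVP in the gas phase and the energies are given in free energy (low modes after Grimme, 1 M), unless something else is named; a barrier is counted from the complex of the two partners. For the whole step the calculation arrives at a reaction energy in free energy (low modes after Grimme, 1 M) between the minima at the two ends of the path at PBE0-D3(BJ)/def2-TZVP//B3LYP-D3(BJ)/def2-SVP in the gas phase that comes to -60.6 kcal/mol. Now the climb to the saddle point, as the calculation gives it on the same structures with five combinations of method and basis set. With the saddle point and the minima on both sides kept as optimised at B3LYP-D3(BJ)/def2-SVP, the barrier in free energy (low modes after Grimme, 1 M) above the complex of the two partners in the gas phase comes to 2.3 kcal/mol at B3LYP-D3(BJ)/def2-SVP, 2.4 kcal/mol at B3LYP-D3(BJ)/6-31G(d), 3.2 kcal/mol at M06-2X/6-31G(d), 1.9 kcal/mol at PBE0-D3(BJ)/def2-SVP and 2.4 kcal/mol at PBE0-D3(BJ)/def2-TZVP. The blind forecast of 7.0 kcal/mol for the barrier in free energy (low modes after Grimme, 1 M) above the complex of the two partners at PBE0-D3(BJ)/def2-TZVP//B3LYP-D3(BJ)/def2-SVP in the gas phase came out 4.6 kcal/mol too high.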